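`C=C[N:5]=[N+:1]=[N-:9].Brc1ccc([C:2]#[CH:6])cc1>>C=C[n:5]1[n:1][n:9][c:2](-c2ccc(Br)cc2)[cH:6]1`

`C=C[N:5]=[N+:1]=[N-:9].c1coc([C:2]#[CH:6])n1>>C=C[n:5]1[n:1][n:9][c:2](-c2ncco2)[cH:6]1`

Taken from left to right as drawn, the one reaction is a 1,3-dipolar cycloaddition of an azide to an alkyne and so is the other.

The single change between the two structures is the group on C2: the 4-bromophenyl member carries a 4-bromophenyl group there, the oxazol-2-yl member an oxazol-2-yl group. In the 4-bromophenyl member, C2 is bonded to a benzene ring carbon, with the bromine para to that carbon. In the oxazol-2-yl member, C2 is bonded to the oxazole ring carbon that stands between the ring oxygen and the ring nitrogen. The left-hand side of each reaction holds two molecules: vinyl azide, with its nitrogen chain N5, N1, N9, and a terminal alkyne, with a hydrogen atom on C6 and the varied group on C2. The right-hand side holds one molecule, a triazole whose five-membered ring runs through N5, N1, N9, C2 and C6. Two bonds stand on the right-hand side that the left-hand side lacks: N5-C6 and N9-C2, which close the ring. The triple bond C6-C2 is gone, and a bond of the ring joins these two carbon atoms on the right-hand side. The formal charges on N1 and N9 are gone as well. The varied group sits directly on an atom whose bonds change: on C2 of the triple bond on the left-hand side, and on C2 of the ring, bonded to N9 and C6, on the right-hand side.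

A reaction energy is, for both members, the difference between the separate, relaxed molecules of the two sides, left-hand side subtracted from right-hand side; what is compared throughout is the electronic reaction energy at B3LYP-D3(BJ)/def2-SVP; which member has the lower, that is the more negative, reaction energy is said only for differences above 1.0 kcal/mol; the four numbers rest on the structures optimised in the gas phase. The reaction energies in the gas phase are -73.0 kcal/mol (the 4-bromophenyl member) and -74.9 kcal/mol (the oxazol-2-yl member); the two differ by 1.9 kcal/mol, with the oxazol-2-yl member the lower. The 4-bromophenyl member has a reaction energy of -73.9 kcal/mol in a conductor-like polarizable continuum model of toluene, the oxazol-2-yl member one of -75.6 kcal/mol: a difference of 1.7 kcal/mol, and the oxazol-2-yl member lies lower. Subtracting the 4-bromophenyl member's reaction energy from the oxazol-2-yl member's gives the energy of a formal exchange: the oxazol-2-yl member's reaction forwards, the 4-bromophenyl member's backwards. Between the gas phase and the conductor-like model of toluene the shifts in reaction energy are -0.9 kcal/mol for the 4-bromophenyl member, -0.7 kcal/mol for the oxazol-2-yl member; the difference reads -1.9 kcal/mol in the gas phase and -1.7 kcal/mol in the conductor-like model of toluene and so changes by 0.2 kcal/mol. The count for this class covers 420 pairs built from 327 reactions: the median sizes are 0.6 kcal/mol for the shift of a reaction energy and 0.2 kcal/mol for the change of a difference; in eight pairs out of ten the change stays at 0.6 kcal/mol or less; ranking is possible in the gas phase for 264 pairs: in the conductor-like model of toluene the ranking comes out the same in 237, opposite in none, too close to call in 27; this pair is part of that count. If the pair is a new one of this class, the difference in the conductor-like model of toluene can be put equal to the one in the gas phase, a rule that is off by 0.6 kcal/mol or less eight times out of ten; of the 264 ranked pairs the ranking survives in 237; one reaction energy alone shifts by 0.6 kcal/mol in the median, at least double the 0.2 kcal/mol of a difference; the counts compare one setting with the other and give no verdict on the continuum model. Carried over unchanged, this pair's difference would be off by 0.2 kcal/mol, within the 0.6 kcal/mol allowed; the ranking is the same both times: the oxazol-2-yl member lies lower in the gas phase and in the conductor-like model of toluene.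

How often such an estimate holds was counted on some computed cases of the class; for further cases it may hold less often.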